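What sits on the reacting atoms in `COC(=O)[N:4]=[N+:3]=[N-:7].CC[CH:6]=[C:1](C)C>>CC[C@H:6]1[N:4](C(=O)OC)[N:3]=[N:7][C:1]1(C)C`? The ester group stands on N4, N3 is the middle of the azide chain, and N7 is its bare end. C1 carries two methyl groups, and C6 carries an ethyl group and one hydrogen. N4-C6 and N7-C1 form, while C6-C1 and N4-N3 each drop to a single bond. At the transition state the reacting atoms make a ring of five atoms.

As drawn, from left to right, this step is a 1,3-dipolar cycloaddition of an azide to an alkene.

What should the barrier cost? The forecaster reasoned that the ester group on N4 would lower the frontier orbitals of the azide. It reasoned that the three alkyl groups should make the alkene electron-rich and a good electronic match. The two methyl groups on C1 and the ethyl group on C6 were expected to make the approach cost some energy.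

What would the whole step release? The forecaster reasoned that two pi bonds would give way to two new sigma bonds. It expected the azide to give up its stabilisation and the fully substituted ring carbon to add some cost. It judged that the step would still run downhill.

Numbers can now enter. Unless the sentence names something else, read every energy as electronic energy at ωB97M-V/def2-TZVP on geometries from B3LYP-D3(BJ)/def2-SVP in the gas phase and every barrier as measured from the separated molecules. For the saddle point the calculation arrives at a 20.2 kcal/mol barrier at ωB97M-V/def2-TZVP//B3LYP-D3(BJ)/def2-SVP in the gas phase, in electronic energy, above the separated molecules. The blind forecast of 22.0 kcal/mol for the barrier in electronic energy above the separated molecules at ωB97M-V/def2-TZVP//B3LYP-D3(BJ)/def2-SVP in the gas phase turned out 1.8 kcal/mol too high, which counts as a hit.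

How far does that figure depend on the kind of energy? Zero-point energy brings a 21.1 kcal/mol barrier at ωB97M-V/def2-TZVP//B3LYP-D3(BJ)/def2-SVP in the gas phase, in electronic energy with zero-point energy, above the separated molecules. Enthalpy gives a 20.5 kcal/mol barrier at ωB97M-V/def2-TZVP//B3LYP-D3(BJ)/def2-SVP in the gas phase, in enthalpy, above the separated molecules. Free energy at a standard pressure comes out as a 34.4 kcal/mol barrier at ωB97M-V/def2-TZVP//B3LYP-D3(BJ)/def2-SVP in the gas phase, in free energy (harmonic, 1 atm), above the separated molecules. The low modes after Grimme give a 34.9 kcal/mol barrier at ωB97M-V/def2-TZVP//B3LYP-D3(BJ)/def2-SVP in the gas phase, in free energy (low modes after Grimme, 1 atm), above the separated molecules.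

The standard state of a free energy for dissolved molecules fixes the concentration, or for a gas the pressure, at which each species is counted. On the molar scale the saddle point stands at a 32.5 kcal/mol barrier at ωB97M-V/def2-TZVP//B3LYP-D3(BJ)/def2-SVP in the gas phase, in free energy (harmonic, 1 M), above the separated molecules. With the low modes after Grimme, that entry becomes a 33.0 kcal/mol barrier at ωB97M-V/def2-TZVP//B3LYP-D3(BJ)/def2-SVP in the gas phase, in free energy (low modes after Grimme, 1 M), above the separated molecules.

What does the level of theory do? Level after level on the same structures (the saddle point and the minima on both sides, from B3LYP-D3(BJ)/def2-SVP), the barrier in electronic energy above the separated molecules in the gas phase reads 12.6 kcal/mol at B3LYP-D3(BJ)/def2-SVP, 17.3 kcal/mol at M06-2X/6-31G(d), 13.2 kcal/mol at PBE0-D3(BJ)/def2-SVP, 17.2 kcal/mol at PBE0-D3(BJ)/def2-TZVP and 20.2 kcal/mol at ωB97M-V/def2-TZVP. Taken one by one, from B3LYP-D3(BJ)/def2-SVP to M06-2X/6-31G(d)//B3LYP-D3(BJ)/def2-SVP the barrier, counted from the separated molecules, rises by 4.7 kcal/mol; both barriers are in electronic energy in the gas phase. Next, from B3LYP-D3(BJ)/def2-SVP to PBE0-D3(BJ)/def2-SVP//B3LYP-D3(BJ)/def2-SVP the barrier, counted from the separated molecules, moves by 0.6 kcal/mol: the two values count as about the same; both barriers are in electronic energy in the gas phase. And last, from B3LYP-D3(BJ)/def2-SVP to PBE0-D3(BJ)/def2-TZVP//B3LYP-D3(BJ)/def2-SVP the barrier, counted from the separated molecules, rises by 4.6 kcal/mol; both barriers are in electronic energy in the gas phase.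

Where does the step lead? The path ends at a -29.3 kcal/mol reaction energy at ωB97M-V/def2-TZVP//B3LYP-D3(BJ)/def2-SVP in the gas phase, in electronic energy, between the minima at the two ends of the path. The geometry's own level gives a -23.3 kcal/mol reaction energy at B3LYP-D3(BJ)/def2-SVP in the gas phase, in electronic energy, between the minima at the two ends of the path. The step also has a -34.1 kcal/mol reaction energy at ωB97M-V/def2-TZVP//B3LYP-D3(BJ)/def2-SVP in the gas phase, in electronic energy, between the separate, relaxed molecules of the two sides. The blind forecast of -26.0 kcal/mol for the reaction energy in electronic energy between the separate, relaxed molecules of the two sides at ωB97M-V/def2-TZVP//B3LYP-D3(BJ)/def2-SVP in the gas phase turned out 8.1 kcal/mol too high.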